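Start with the groups on the reacting atoms, as drawn here: `COC[N+:9]([B-:3](Cl)(Cl)[CH2:8][CH:7]=[CH2:2])=[CH2:4]>>COC[N:9]([B:3](Cl)Cl)[CH2:4][CH2:2][CH:7]=[CH2:8]`. The step drawn here, read from left to right, is a transfer of the allyl group from boron to the imine carbon within the adduct of an allylborane with an imine, over a ring of six, giving an aminoborane.

Who sits where? Boron B3 is bonded to two chlorines, to nitrogen N9 and to the methylene carbon C8 of the allyl group, and it bears the formal negative charge. C8 is joined to C7, and C7 is doubly bonded to the terminal methylene carbon C2. Nitrogen N9 bears the formal positive charge; besides B3, it holds a methoxymethyl group and a double bond to C4, a methylene carbon with two hydrogens.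

Which bonds have to change? C2-C4 forms, joining the terminal carbon of the allyl group to the imine carbon. C8-B3 breaks. N9-C4 drops to a single bond, C2-C7 drops to a single bond, and C7-C8 rises to a double bond. At the saddle point the reacting atoms form a ring of six, in a chair.

And what do you find in the product? N9 now bears a butenyl chain whose double bond lies at its end, between C7 and C8; B3 bears two chlorines and N9, and neither B3 nor N9 carries a formal charge.

The class here is one where one molecule passes through the saddle point; the barriers stand above the reactant at its lowest located minimum, and B3LYP-D3(BJ)/def2-SVP supplied energies, geometries and harmonic frequencies, for an ideal gas at 298.15 K and 1 atm. To reach a free energy of activation the electronic barrier is corrected for zero-point energy, for thermal enthalpy and, through minus the temperature times its change, for entropy. The correction of +1.7 kcal/mol carries this step's electronic barrier, 5.2 kcal/mol, to the barrier in free energy, 6.9 kcal/mol. The class is counted over 192 steps: their median correction is +1.6 kcal/mol, and four in five of them fall between +1.0 kcal/mol and +2.4 kcal/mol; the step told here lies inside that range. A margin of 0.8 kcal/mol around the electronic barrier plus 1.6 kcal/mol took in at least four in five of these steps: keep it for a further step. The rule's answer for this step is 6.8 kcal/mol, the calculated barrier 6.9 kcal/mol; they part by 0.1 kcal/mol: inside the margin.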